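`C[C:8]([CH3:5])=[CH:4][C-:7](C)[N+:10]#[C:1]c1ccccc1`

Notes to self, starting from the drawing. C8 carries two carbons besides C4: a plain methyl group and C5, the methyl carbon that gives up H5. C8 is double-bonded to C4, a carbon with one hydrogen. C4 is joined to C7, and C7 holds a methyl group of its own and the formal minus charge. Next to C7 stands N10 with the formal plus charge, triple-bonded to C1, and C1 carries the phenyl ring and no hydrogen.

The reaction as drawn: `C[C:8]([CH3:5])=[CH:4][C-:7](C)[N+:10]#[C:1]c1ccccc1>>C[C:8](=[CH2:5])/[CH:4]=[C:7](C)\[N:10]=[CH:1]\c1ccccc1`. As drawn, from left to right, this step is a [1,6] shift of hydrogen from a methyl group, cis to the dipole on the far carbon of the vinyl group, to the nitrile carbon of a C-vinyl nitrile ylide, giving a 2-azatriene.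

Reading across the two sides: H5-C5 breaks and H5-C1 forms, so one bond of each kind. The chain between them runs C5, C8, C4, C7, N10, C1, six atoms in all, with H5 leaving one end and arriving at the other. In the drawing, C5-C8 rises to a double bond, C8-C4 drops to a single bond, C4-C7 rises to a double bond and N10-C1 drops from a triple to a double bond. Both formal charges are gone on the right-hand side. There, C5 is a methylene end on C8, C7 still holds N10 and its methyl group, and N10 sits between C7 and C1. The phenyl ring stays on C1, which now holds the former H5 as well.

Here the level is B3LYP-D3(BJ)/def2-SVP in the gas phase, energies are told in electronic energy and a barrier is measured from the minimum at the reactant end of the path, save where something else is named. Bond orders are Wiberg bond orders in the IAO basis.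

Look at H5 and its two carbons, C5 and C1: 24% of the way along the stretch of the path in which the bonds change, the electronic energy at B3LYP-D3(BJ)/def2-SVP in the gas phase lies 5.1 kcal/mol above the minimum at the reactant end of the path; H5-C1 measures 1.94 Å (bond order 0.08), H5-C5 measures 1.12 Å (0.86).

Where does the transition state lie? The transition state lies at 64% of the stretch of the path in which the bonds change. How far have the two bonds at H5 changed there? The two forming and breaking bonds have made 43% of their change in bond order at the transition state, on average: by that measure (under 40% early, over 60% late) it is central; where it lies on the way, in per cent of the stretch, is another measure. How high is the barrier? The calculation gives a 9.9 kcal/mol barrier at B3LYP-D3(BJ)/def2-SVP in the gas phase, in electronic energy, above the minimum at the reactant end of the path. Beside it stands a 13.8 kcal/mol barrier at ωB97M-V/def2-TZVP//B3LYP-D3(BJ)/def2-SVP in the gas phase, in electronic energy, above the minimum at the reactant end of the path. The path has a single stage.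

Back to H5-C5 and H5-C1: 96% of the way along the stretch of the path in which the bonds change, the electronic energy at B3LYP-D3(BJ)/def2-SVP in the gas phase lies 5.0 kcal/mol below the minimum at the reactant end of the path; H5-C1 measures 1.10 Å (bond order 0.86), H5-C5 measures 1.96 Å (0.05). At 96% of that stretch the path is not yet at its end: the energy there lies 14.6 kcal/mol above the minimum at the product end of the path. The step as a whole has a -19.6 kcal/mol reaction energy at B3LYP-D3(BJ)/def2-SVP in the gas phase, in electronic energy, between the minima at the two ends of the path.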